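`FC(F)[C@@:5]12O[C@@H:3]([CH:4]=[CH:2]1)[C:7](C(F)(F)F)=[C:6]2C(F)(F)F>>FC(F)[c:5]1o[cH:3][c:7](C(F)(F)F)[c:6]1C(F)(F)F.[CH:2]#[CH:4]`

`CC[C@:5]12O[C@H:3]([CH:4]=[CH:2]1)[C:7](C(F)(F)F)=[C:6]2C(F)(F)F>>CC[c:5]1o[cH:3][c:7](C(F)(F)F)[c:6]1C(F)(F)F.[CH:2]#[CH:4]`

Taken from left to right as drawn, the one reaction is a retro-Diels-Alder loss of an alkyne from a 7-oxanorbornadiene to a furan and so is the other.

The difluoromethyl member and the ethyl member differ at one place: the group on C5 is a difluoromethyl group in the one and an ethyl group in the other. On the left-hand side of each reaction stands one bicyclic molecule. Its bridgehead carbons, C5 and C3, are joined by three bridges: one oxygen atom, the pair C2 and C4 with a double bond between them, and the pair C6 and C7, also double-bonded, each of these two carrying a trifluoromethyl group. On the right-hand side stand two molecules: a furan, whose five-membered ring runs through the oxygen, C3, C7, C6 and C5, and acetylene, made of C2 and C4. In both reactions C5-C2 and C3-C4 break, and no bond joins two atoms that are unbonded on the left. C5-C6 and C7-C3 rise to double bonds, C6-C7 drops to a single bond, and C4-C2, drawn double on the left, is drawn triple on the right. The changed group sits directly on C5, an atom whose bonds change, on both sides: on the left C5 is a bridgehead, and on the right it is the furan ring carbon between the oxygen and C6.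

Only the medium changes; the reaction energies stay electronic and at B3LYP-D3(BJ)/def2-SVP; the same structures, those optimised in the gas phase, are used in both media; lower means more negative or less positive, and a lower member is named only where the two differ by more than 1.0 kcal/mol; both reaction energies are defined alike: the difference between the separate, relaxed molecules of the two sides, with the left-hand side subtracted.

Taken in the gas phase, the reaction energy is 18.1 kcal/mol in the difluoromethyl member's case and 14.2 kcal/mol in the ethyl member's: the ethyl member is lower in reaction energy by 3.9 kcal/mol.

In a conductor-like polarizable continuum model of toluene, 16.8 kcal/mol is computed as the reaction energy of the difluoromethyl member, 12.9 kcal/mol as that of the ethyl member, so that the ethyl member lies 3.9 kcal/mol lower.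

Subtracting the difluoromethyl member's reaction energy from the ethyl member's gives the energy of a formal exchange: the ethyl member's reaction forwards, the difluoromethyl member's backwards.

The difluoromethyl member's reaction energy shifts by -1.3 kcal/mol between the gas phase and the conductor-like model of toluene; the ethyl member's shifts by -1.3 kcal/mol; the difference is -3.9 kcal/mol both times: unchanged to the tenth.

From 157 reactions of this class 202 pairs were formed and counted: the median sizes are 0.6 kcal/mol for the shift of a reaction energy and 0.2 kcal/mol for the change of a difference; in eight pairs out of ten the change stays at 0.4 kcal/mol or less; for the 108 pairs that can be ranked in the gas phase, the ranking in the conductor-like model of toluene is the same in 101, reversed in none and too close to call in 7; this pair was itself counted.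

Looking ahead to the next pair of this class, carry the difference in the gas phase over unchanged; eight times out of ten the difference in the conductor-like model of toluene lies within 0.4 kcal/mol of that; of the 108 ranked pairs the ranking survives in 101; one reaction energy alone shifts by 0.6 kcal/mol in the median, at least double the 0.2 kcal/mol of a difference; agreement between the two settings is counted; the accuracy of the continuum model is a separate matter.

In this pair the difference is the same to the tenth at both settings, within the rule's 0.4 kcal/mol; the ranking is the same both times: the ethyl member lies lower in the gas phase and in the conductor-like model of toluene.

How often such an estimate holds was counted on some computed cases of the class; for further cases it may hold less often.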